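Question: for the addition of `[O-:6][N+:4]#[C:2]c1ccc(F)cc1` to `C/[CH:1]=[CH:9]/C=O`, how high is the barrier, and how does the number depend on the level at which the energy is evaluated?

At the saddle point the reacting atoms C1, C2, N4, O6 and C9 form a ring of five atoms, and the aldehyde carbonyl group there is s-cis to the reacting C1-C9 double bond. The labelled reaction is `Fc1ccc([C:2]#[N+:4][O-:6])cc1.C/[CH:1]=[CH:9]/C=O>>C[C@@H:1]1[C:2](c2ccc(F)cc2)=[N:4][O:6][C@H:9]1C=O`. In the one reactant, C2 is triply bonded to N4, which carries a formal positive charge, and N4 is bonded to O6, which carries the formal negative charge; C2 also bears the fluorophenyl ring. In the other reactant, C1 carries the methyl group and C9 the aldehyde group, with a double bond between them. Two new bonds close the ring: C2-C1 forms and O6-C9 forms. In the same step C2-N4 drops to a double bond and C1-C9 drops to a single bond. The product `C[C@@H]1C(c2ccc(F)cc2)=NO[C@H]1C=O` holds the aldehyde group on the carbon next to the ring oxygen and the methyl group on the neighbouring carbon.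

The saddle point and the minima on both sides were optimised at B3LYP-D3(BJ)/def2-SVP in the gas phase; every other level is a single point on those structures. For what comes next, energies are given in electronic energy at B3LYP-D3(BJ)/def2-SVP in the gas phase, unless something else is named, and a barrier is counted from the separated molecules.

How high is the barrier at the geometry's own level, and what does the reaction release? The optimised structures give an 8.1 kcal/mol barrier in electronic energy above the separated molecules at B3LYP-D3(BJ)/def2-SVP in the gas phase. Beside it stands a reaction energy of -37.6 kcal/mol in electronic energy between the separate, relaxed molecules of the two sides at B3LYP-D3(BJ)/def2-SVP in the gas phase.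

What does the second level on these structures say? The single points yield a 15.4 kcal/mol barrier in electronic energy above the separated molecules at B3LYP/6-31G(d)//B3LYP-D3(BJ)/def2-SVP in the gas phase, with a reaction energy of -32.8 kcal/mol in electronic energy between the separate, relaxed molecules of the two sides at B3LYP/6-31G(d)//B3LYP-D3(BJ)/def2-SVP in the gas phase. Against the geometry's own level, going from B3LYP-D3(BJ)/def2-SVP to B3LYP/6-31G(d)//B3LYP-D3(BJ)/def2-SVP, in electronic energy in the gas phase, raises the barrier, counted from the separated molecules, by 7.4 kcal/mol.

And the third level? Here the calculation finds an 8.3 kcal/mol barrier in electronic energy above the separated molecules at PBE0-D3(BJ)/def2-SVP//B3LYP-D3(BJ)/def2-SVP in the gas phase, along with a reaction energy of -44.2 kcal/mol in electronic energy between the separate, relaxed molecules of the two sides at PBE0-D3(BJ)/def2-SVP//B3LYP-D3(BJ)/def2-SVP in the gas phase. For this last pair of levels, going from B3LYP-D3(BJ)/def2-SVP to PBE0-D3(BJ)/def2-SVP//B3LYP-D3(BJ)/def2-SVP, in electronic energy in the gas phase, moves the barrier, counted from the separated molecules, by 0.2 kcal/mol, which counts as about the same.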